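In `[N-:6]=[N+:9]=[O:8].CC(=O)[C:3]1=[CH:1]CCCC1>>CC(=O)[C@:3]12CCCC[C@H:1]1[N:6]=[N:9][O:8]2`, O8-C3 and N6-C1 are the bonds that form, O8-N9 drops to a single bond, and C3-C1 drops to a single bond. The step drawn here, read from left to right, is a 1,3-dipolar cycloaddition of nitrous oxide to an alkene. One molecule, `[N-:6]=[N+:9]=[O:8]`, is a chain of three atoms, N6, N9 and O8, with N9 in the middle. As drawn, N9 is joined to each neighbour by a double bond, N6 carries a formal negative charge, N9 carries a formal positive charge, and O8 carries no formal charge. The two ends of this chain, N6 and O8, are the atoms that take on new partners. The other molecule, `CC(=O)[C:3]1=[CH:1]CCCC1`, is a six-membered carbon ring with one double bond, C3-C1, and four methylene groups completing the ring. C3 carries an acetyl group, bonded to it through the carbonyl carbon, and has no hydrogen. C1 carries one hydrogen. The two alkene carbons therefore differ as drawn, and the product pairs them with the two ends of the chain in one particular way: the oxygen end O8 bonds to C3, the carbon with the acetyl group, and the nitrogen end N6 bonds to C1, the carbon with the hydrogen. At the saddle point the reacting atoms form a ring of five atoms. New in the product is a ring through C3, C1, N6, N9 and O8, fused to the carbon ring along C3-C1. C3 now bears O8, the acetyl group, C1 and a ring methylene group, and C1 bears N6, its hydrogen, C3 and a ring methylene group. N9 is bonded to N6 and O8, and the product carries no formal charges. C3 and C1 are both stereocentres as drawn. Counted from the separated molecules; in this class two molecules meet at the saddle point; all at B3LYP-D3(BJ)/def2-SVP in the gas phase, the geometries and harmonic frequencies too. The energy that vibrations keep at absolute zero, the zero-point energy, differs between starting point and saddle point: that difference is added. The barrier goes from 25.2 kcal/mol in electronic energy to 26.0 kcal/mol with zero-point energy: by +0.8 kcal/mol. 76 reactions counted for the class: a median correction of +0.8 kcal/mol, four in five between +0.5 kcal/mol and +1.1 kcal/mol. A margin of 0.3 kcal/mol around the electronic barrier plus 0.8 kcal/mol took in at least four in five of these reactions: keep it for a further reaction. 25.2 kcal/mol plus 0.8 kcal/mol makes 26.0 kcal/mol; computed: 26.0 kcal/mol; the gap, 0.0 kcal/mol, lies inside the margin.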